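Both reactions do one job on one chain, drawn for the 4-(trifluoromethyl)phenyl member: `C/[N:6]=[CH:7]/[CH:9]=[C:4](/c1ccc(C(F)(F)F)cc1)[CH3:1]>>C[NH:6]/[CH:7]=[CH:9]\[C:4](c1ccc(C(F)(F)F)cc1)=[CH2:1]`. The chain N6, C7, C9, C4, C1 is the same in both, and so is the methyl group on N6. Reading the drawing, H1-C1 breaks and H1-N6 forms. Along the chain, C1-C4 and C9-C7 each rise to a double bond, while C4-C9 and C7-N6 each drop to a single bond.

The one thing swapped is the group on C4. The nitro member puts that group in place of the aryl ring: `C/[N:6]=[CH:7]/[CH:9]=[C:4](\[CH3:1])[N+](=O)[O-]`. C4 stands on neither of the two bonds that form or break. It sits next to C1, the carbon that gives up H1.

As a synthetic chemist, I have three questions about that swap. What does it do to the barrier? Does it touch the bond at C1 and the bond at N6 alike? Where does each step end?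

Start with the barrier. The level is ωB97M-V/def2-TZVP//B3LYP-D3(BJ)/def2-SVP in the gas phase, the energies are given in electronic energy and a barrier is counted from the reactant at its lowest located minimum, unless something else is named. For this pair, from the nitro member to the 4-(trifluoromethyl)phenyl member the barrier in electronic energy above the reactant at its lowest located minimum at ωB97M-V/def2-TZVP//B3LYP-D3(BJ)/def2-SVP in the gas phase goes down by 3.2 kcal/mol, from 31.0 kcal/mol to 27.8 kcal/mol.

Now to the transition state of each member. The bond to ask about next is H1-C1, beside the swapped group, and then H1-N6, at the other end of the chain. How far has each one come, and how does H1 look on its way across? Bond orders are Wiberg bond orders in the IAO basis and charges are IAO charges, at B3LYP-D3(BJ)/def2-SVP. Side by side, the two members are about the same in the share of its change in bond order that H1-N6 has made, the share of its change in bond order that H1-C1 has made, the charge on H1 and the charge on C1, all at the transition state. Within the nitro member, at the transition state of the nitro member, H1-C1 and H1-N6 are about equally far along. The other member reads this way: H1-C1 and H1-N6 are about equally far along at the transition state of the 4-(trifluoromethyl)phenyl member. Along the path, the transition state is central in both members.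

What charge sits on N6, the atom taking up H1? The calculation has -0.24 e on N6 at the transition state of the nitro member, beside -0.26 e on N6 at the transition state of the 4-(trifluoromethyl)phenyl member.

Then the end of the step, with the new N-H bond made and the new diene in place. Comparing the two products with their reactants, the reaction energy in electronic energy between the reactant and the product, each at its lowest located minimum at ωB97M-V/def2-TZVP//B3LYP-D3(BJ)/def2-SVP in the gas phase for the nitro member, 6.3 kcal/mol, is higher than that for the 4-(trifluoromethyl)phenyl member, 2.3 kcal/mol.

One more look at the barriers, this time from the calculation that supplied the geometries: the barrier in electronic energy above the reactant at its lowest located minimum at B3LYP-D3(BJ)/def2-SVP in the gas phase for the 4-(trifluoromethyl)phenyl member, 24.4 kcal/mol, is lower than that for the nitro member, 26.5 kcal/mol.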